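`C1C[N+:7]([O-:2])=[CH:5]C1.C[C:3](C)=[CH:8][N+](=O)[O-]`

How high is the barrier when a cyclic nitrone adds to a trisubstituted alkene, and what changes from member to member as the group on C8 is varied?

All four members share the same five-membered cyclic nitrone, `[O-:2][N+:7]1=[CH:5]CCC1`. In it, O2 carries the formal negative charge and sits on N7, which carries the positive charge and is double-bonded to C5, a ring carbon with one hydrogen. The alkene partner has two methyl groups on C3, while C8 bears one hydrogen and the varied group. The nitro member shows the whole reaction as drawn: `C1C[N+:7]([O-:2])=[CH:5]C1.C[C:3](C)=[CH:8][N+](=O)[O-]>>C[C:3]1(C)[C@H:5]2CCC[N:7]2[O:2][C@@H:8]1[N+](=O)[O-]`.

Two bonds form, C5-C3 and O2-C8, and the reacting atoms make a ring of five at the transition state. C5-N7 drops to a single bond, and C3-C8 drops to a single bond. In the product, `C[C:3]1(C)[C@@H:8]([N+](=O)[O-])[O:2][N:7]2CCC[C@@H:5]21` for the nitro member, a new five-membered ring of O2, N7, C5, C3 and C8 shares C5-N7 with the original ring. The atom that bonds to C5 is thus the carbon with the two methyl groups, and the varied group stays on the carbon that bonds to O2.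

Everything that differs sits on C8, directly at a reacting atom. The alkene partners are `C[C:3](C)=[CH:8][N+](=O)[O-]` for the nitro member, `C[C:3](C)=[CH:8]C(=O)C(F)(F)F` for the trifluoroacetyl member, `C[C:3](C)=[CH:8]C(F)F` for the difluoromethyl member and `C[C:3](C)=[CH:8]CC#N` for the cyanomethyl member. They fall into two pairs as drawn. In the nitro and trifluoroacetyl members, the atom on C8 carries a double bond to oxygen, and that atom stands right beside the alkene double bond. In the difluoromethyl and cyanomethyl members, the atom on C8 is a saturated carbon. That carbon holds two fluorines in the difluoromethyl member, and in the cyanomethyl member it is a methylene carbon that holds the cyano group.

A forecast from the structures alone would start from C8. One would expect the barrier to depend on how strongly the group there pulls electron density out of the alkene and brings its empty orbital down towards the filled orbital of the nitrone. The forecaster reasoned that the nitro group would be the strongest withdrawer of the set and would give the lowest barrier. The forecaster expected that the trifluoroacetyl group would come next, since a nitro group should deplete the double bond more than a ketone does. The difluoromethyl and cyanomethyl groups should act only inductively, since both are attached through a saturated carbon. The forecaster argued that two fluorines on the carbon bonded to C8 would withdraw more at the reacting site than a cyano group mistakenly taken to be one carbon further away (it too sits on the carbon bonded to C8), so the cyanomethyl member should have the highest barrier of the four.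

For the numbers, the level is ωB97M-V/def2-TZVP//B3LYP-D3(BJ)/def2-SVP in the gas phase, the energies are given in electronic energy and a barrier is counted from the separated molecules, unless something else is named. The blind forecast that the barriers would rise in the order the nitro member, the trifluoroacetyl member, the difluoromethyl member and the cyanomethyl member stays open: the calculation does not settle it: in rising order of the barrier in electronic energy above the separated molecules at ωB97M-V/def2-TZVP//B3LYP-D3(BJ)/def2-SVP in the gas phase: the cyanomethyl member, 13.3 kcal/mol, and the trifluoroacetyl member, 13.4 kcal/mol, and the difluoromethyl member, 13.8 kcal/mol, and the nitro member, 13.8 kcal/mol, about the same. The spread comes out as a range of 0.5 kcal/mol between the lowest and the highest value of the barrier in electronic energy above the separated molecules at ωB97M-V/def2-TZVP//B3LYP-D3(BJ)/def2-SVP in the gas phase in the series. A second figure for that spread is a range of 1.1 kcal/mol between the lowest and the highest value of the barrier in electronic energy above the separated molecules at B3LYP-D3(BJ)/def2-SVP in the gas phase in the series. Behind that figure stand a barrier of 6.9 kcal/mol in electronic energy above the separated molecules at B3LYP-D3(BJ)/def2-SVP in the gas phase for the trifluoroacetyl member and a barrier of 7.9 kcal/mol in electronic energy above the separated molecules at B3LYP-D3(BJ)/def2-SVP in the gas phase for the cyanomethyl member. The remaining two members come out with a barrier of 8.0 kcal/mol in electronic energy above the separated molecules at B3LYP-D3(BJ)/def2-SVP in the gas phase for the difluoromethyl member and a barrier of 8.0 kcal/mol in electronic energy above the separated molecules at B3LYP-D3(BJ)/def2-SVP in the gas phase for the nitro member.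

Which other quantity changes from member to member? The reaction energy is the one to take up at once. In rising order of the reaction energy in electronic energy between the separate, relaxed molecules of the two sides at ωB97M-V/def2-TZVP//B3LYP-D3(BJ)/def2-SVP in the gas phase: the nitro member, -33.3 kcal/mol, and the cyanomethyl member, -32.5 kcal/mol, about the same; the difluoromethyl member, -30.2 kcal/mol; the trifluoroacetyl member, -25.0 kcal/mol.

The remaining question concerns the new bonds at the saddle point. For how far each new bond has come at the transition state, the bond orders are of Wiberg's kind, in the IAO basis, at B3LYP-D3(BJ)/def2-SVP. The carbon-carbon bond comes into view through two measures. In rising order of the length of C5-C3 at the transition state: the trifluoroacetyl member, 1.90 Å; the nitro member, 1.98 Å; the difluoromethyl member, 2.12 Å, and the cyanomethyl member, 2.13 Å, about the same. In rising order of the share of its change in bond order that C5-C3 has made at the transition state: the cyanomethyl member, 45%, and the difluoromethyl member, 45%, about the same; the nitro member, 54%, and the trifluoroacetyl member, 59%, about the same. The same two measures apply to the carbon-oxygen bond. In rising order of the length of O2-C8 at the transition state: the cyanomethyl member, 2.03 Å, and the difluoromethyl member, 2.04 Å, about the same; the nitro member, 2.15 Å; the trifluoroacetyl member, 2.38 Å. In rising order of the share of its change in bond order that O2-C8 has made at the transition state: the trifluoroacetyl member, 25%; the nitro member, 31%; the difluoromethyl member, 39%, and the cyanomethyl member, 40%, about the same.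

Bond can also be set against bond within a member: at the transition state of the trifluoroacetyl member, C5-C3 is further along than O2-C8, and C5-C3 is further along than O2-C8 at the transition state of the nitro member. As for the place on the path, the transition state is central in all four members.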